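Which bonds between the named atoms have to be made and which have to be broken in `C[C:8](C)=[O+:1][O-:7].CCC(=O)C[SH:2]>>CCC(=O)C[S:2][C:8](C)(C)[O:1][OH:7]`?

The step drawn here, read from left to right, is an addition of the S-H bond of a single thiol molecule across a carbonyl oxide, computed in the gas phase.

C8-S2 and O7-H2 are the new bonds of the product side, and S2-H2 is lost. The left side holds two molecules. The carbonyl oxide `C[C:8](C)=[O+:1][O-:7]` has C8 bearing two methyl groups and joined by a double bond to O1; O1 carries the formal positive charge and is bonded to O7, a terminal oxygen with the formal negative charge. The thiol `CCC(=O)C[SH:2]` is a four-carbon ketone: the carbonyl carbon bears an ethyl group on one side and, on the other, a methylene group carrying S2, with H2 on S2. The right side holds one molecule, `CCC(=O)C[S:2][C:8](C)(C)[O:1][OH:7]`. C8-O1 drops to a single bond, and neither O1 nor O7 bears a formal charge in the product. H2 passes from S2 to O7, and O1, O7 and H2 make up a hydroperoxy group on C8. S2 is a sulfide sulfur here, bonded to the methylene carbon and to C8. C8 has four single bonds: to its two methyl groups, to S2 and to O1.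

The two levels differ in how the energy is computed, not in the structures: the geometries are those of B3LYP-D3(BJ)/def2-SVP; electronic energies in the gas phase are used throughout; each reaction energy is taken between the separate, relaxed molecules of the two sides.

The reaction energy of this step is -45.6 kcal/mol at B3LYP-D3(BJ)/def2-SVP, -39.1 kcal/mol at B3LYP-D3(BJ)/def2-TZVP, a shift of +6.5 kcal/mol.

Within the class, over 92 counted steps, the same change of level shifts the reaction energy by +6.0 kcal/mol in the median, by +5.2 kcal/mol to +7.4 kcal/mol in eight of ten; among those counted, this step lies inside that span.

Given a further step of the class, the reaction energy at B3LYP-D3(BJ)/def2-TZVP is estimated as the one at B3LYP-D3(BJ)/def2-SVP plus 6.0 kcal/mol, give or take 1.4 kcal/mol (how far that span reaches from its median); what the margin covers is the shift's spread among the counted steps, not the error of either level.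

Worked on this step, -45.6 kcal/mol plus 6.0 kcal/mol makes -39.6 kcal/mol; the value computed at B3LYP-D3(BJ)/def2-TZVP is -39.1 kcal/mol; the two values lie 0.5 kcal/mol apart, inside the margin; taken over unchanged, the value at B3LYP-D3(BJ)/def2-SVP would lie 6.5 kcal/mol from the one at B3LYP-D3(BJ)/def2-TZVP.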